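I start from the bonds in this drawing: `[cH:6]1[cH:2][n:10][n:3][cH:9][n:7]1.C[Si](C)(C)/[CH:1]=[CH:5]/C>>C[Si](C)(C)[C@H:1]1[C@H:9]2[N:3]=[N:10][C@H:2]([CH:6]=[N:7]2)[C@@H:5]1C`. C2-C5 forms and C9-C1 forms. Those are the two new bonds. C5-C1 drops to a single bond. N10-N3 rises to a double bond, and C6-N7 rises to a double bond. C2-N10 drops to a single bond, N3-C9 drops to a single bond, C6-C2 drops to a single bond, and C9-N7 drops to a single bond.

The ring of the azine has six atoms. C2 and C9 are linked through N10 and N3 on one side and through C6 and N7 on the other. On the alkene, C1 bears the trimethylsilyl group and C5 bears a methyl group. As drawn, from left to right, this step is a Diels-Alder reaction of an azine with an alkene.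

How high is the barrier of this step? In which kind of energy do I quote it, and from which zero? I fix the convention now. What follows is electronic energy at ωB97M-V/def2-TZVP on geometries from B3LYP-D3(BJ)/def2-SVP in the gas phase wherever nothing else is named, with each barrier counted from the separated molecules. The calculation gives this saddle point a 17.1 kcal/mol barrier in electronic energy above the separated molecules at ωB97M-V/def2-TZVP//B3LYP-D3(BJ)/def2-SVP in the gas phase.

I take zero-point energy next. With it I have a 19.2 kcal/mol barrier in electronic energy with zero-point energy above the separated molecules at ωB97M-V/def2-TZVP//B3LYP-D3(BJ)/def2-SVP in the gas phase. I note the shift as well: going from electronic energy to electronic energy with zero-point energy at B3LYP-D3(BJ)/def2-SVP in the gas phase raises the barrier, counted from the separated molecules, by 2.1 kcal/mol. Enthalpy comes next, and I write down an 18.1 kcal/mol barrier in enthalpy above the separated molecules at ωB97M-V/def2-TZVP//B3LYP-D3(BJ)/def2-SVP in the gas phase.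

Now the free energy. The free energy of activation is the difference in Gibbs energy between the saddle point and the starting state, the quantity that enters the rate in transition state theory. Here I write down a 33.6 kcal/mol barrier in free energy (harmonic, 1 atm) above the separated molecules at ωB97M-V/def2-TZVP//B3LYP-D3(BJ)/def2-SVP in the gas phase. Going from electronic energy to free energy (harmonic, 1 atm) at B3LYP-D3(BJ)/def2-SVP in the gas phase raises the barrier, counted from the separated molecules, by 16.5 kcal/mol.

Now the low modes. For them I have a 33.8 kcal/mol barrier in free energy (low modes after Grimme, 1 atm) above the separated molecules at ωB97M-V/def2-TZVP//B3LYP-D3(BJ)/def2-SVP in the gas phase. Then the standard state. The harmonic treatment gives a 31.7 kcal/mol barrier in free energy (harmonic, 1 M) above the separated molecules at ωB97M-V/def2-TZVP//B3LYP-D3(BJ)/def2-SVP in the gas phase, and the treatment after Grimme gives a 31.9 kcal/mol barrier in free energy (low modes after Grimme, 1 M) above the separated molecules at ωB97M-V/def2-TZVP//B3LYP-D3(BJ)/def2-SVP in the gas phase.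

Everything so far counts from the separated molecules. Is there a second zero? The calculation places a 22.1 kcal/mol barrier in electronic energy above the complex of the two partners at ωB97M-V/def2-TZVP//B3LYP-D3(BJ)/def2-SVP in the gas phase. In free energy I note a 27.0 kcal/mol barrier in free energy (harmonic, 1 atm) above the complex of the two partners at ωB97M-V/def2-TZVP//B3LYP-D3(BJ)/def2-SVP in the gas phase.

How far apart do the two zeros lie? Counted from the complex of the two partners the barrier in electronic energy at B3LYP-D3(BJ)/def2-SVP in the gas phase is 8.1 kcal/mol higher than counted from the separated molecules. Keep basis-set superposition in mind: with a double-zeta basis, partners that sit close use each other's basis functions, so the complex and the saddle point both come out a few kcal/mol too low relative to the separated molecules.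

Where does the step lead? The step shows a reaction energy in electronic energy between the minima at the two ends of the path at ωB97M-V/def2-TZVP//B3LYP-D3(BJ)/def2-SVP in the gas phase that comes to -13.9 kcal/mol. It also shows a reaction energy in electronic energy between the minima at the two ends of the path at B3LYP-D3(BJ)/def2-SVP in the gas phase that comes to -7.8 kcal/mol.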